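Question: for the transfer of a hydroxyl group and a hydrogen atom from `C=C(C)C(N)(N)O` to `C=C`, how high is the barrier, how long are the changing bonds at the saddle point, and where between the two sides does the saddle point stand?

The forecaster could see the drawn structures, the list of bonds that change and the setting of the calculation. It could see no energy, no length and no bond order. The whole reaction reads `[CH2:1]=[CH2:4].C=C(C)[C:8](N)([OH:2])[NH2:3]>>[H]/[N:3]=[C:8](\N)C(=C)C.[CH3:1][CH2:4][OH:2]`. In the reactant, C8 carries the hydroxyl oxygen O2, the nitrogen N3 with its hydrogen H3, a second amino group and an isopropenyl group. Ethene supplies C1 and C4. Two bonds form, C1-H3 and C4-O2. Two bonds break, H3-N3 and O2-C8. In the drawn structures C8-N3 rises to a double bond, and C4-C1 drops to a single bond. The products are `[H]/[N:3]=[C:8](\N)C(=C)C` and `[CH3:1][CH2:4][OH:2]`. The reacting atoms C1, C4, O2, C8, N3 and H3 form a ring of six atoms at the transition state.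

The forecaster reasoned that ethene carries no group that would help it accept either a hydroxyl group or a proton, so the barrier should be high. It expected some relief from the substituents on C8. The forecaster thought that the two nitrogen atoms would donate strongly enough to let the carbon-oxygen bond at C8 ionise toward a cation on the carbon side and a hydroxide-like oxygen. It expected the isopropenyl group to add a small share of stabilisation to that cation. The forecaster argued that this polar character should bring the barrier to the bottom of the range it assumed for related transfers to ethene.

For the geometry, the forecaster expected O2-C8 to be largely broken at the saddle point because it judged the cation to be so well stabilised. It reasoned that attack of O2 on C4 would build negative charge at C1, and that C1 would then take H3 from N3. The forecaster therefore expected H3 to sit closer to N3 than to C1. The forecaster concluded that an advanced carbon-oxygen cleavage and a less advanced hydrogen transfer would balance to a central transition state.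

The saddle point and the energies are the RGD1 data set's: electronic energies at B3LYP-D3/TZVP in the gas phase, each side as the set optimised it, each molecule on its own. The set assigned the saddle point to this reaction with a trained classifier and reports no path followed from it at a DFT level. Bond orders (Wiberg, IAO basis) and IAO charges are ours, at B3LYP-D3(BJ)/def2-SVP on the set's geometries.

The geometry comes first, beginning with the bond from C8 to oxygen. The optimised saddle point has O2-C8 measuring 2.46 Å at the transition state, and the forecast of 2.10 Å for O2-C8 was 0.36 Å too short. Its bond order tells how much of it is left: the analysis gives a bond order of 0.10 for O2-C8. The oxygen's new partner is C4, and the structure shows C4-O2 measuring 1.93 Å, with a bond order of 0.47 for C4-O2.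

Next comes the hydrogen. The saddle point has H3-N3 measuring 1.11 Å on the nitrogen side. On the carbon side the calculation finds C1-H3 measuring 1.71 Å. The forecast of 1.55 Å for C1-H3 was 0.16 Å too short. The two bonds that only change their order show a bond order of 1.41 for C8-N3 and a bond order of 1.46 for C4-C1.

How far has each bond come? On the two bonds to oxygen: O2-C8 stands at 89% of its change in bond order, and C4-O2 stands at 49% of its change in bond order. For the two bonds to H3, H3-N3 stands at 28% of its change in bond order, and C1-H3 stands at 22% of its change in bond order. On average the four forming and breaking bonds stand at 47% of their change in bond order. Regarding the place of the saddle point between the two sides, the blind forecast that the transition state would be central holds: this is a central transition state.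

Now the energies. The products lie at a -15.6 kcal/mol reaction energy. The way back has a 55.1 kcal/mol reverse barrier above the separate products. In the forward direction the computed result is a barrier of 39.5 kcal/mol above the separate reactants; the blind forecast of 47.0 kcal/mol for the barrier was 7.5 kcal/mol too high.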